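Let us begin with what stands on the board, `[H]/[N:1]=[C:2](/[C:3](C)=[CH:5]\C)[N:6](N)N>>C[CH:5]([C:3](C)=[C:2]=[NH:1])[N:6](N)N`. In the reactant `[H]/[N:1]=[C:2](/[C:3](C)=[CH:5]\C)[N:6](N)N`, C2 carries three things: the imine nitrogen N1 with its one hydrogen, the alkene carbon C3, and the nitrogen N6, which itself bears two amino groups. C3 has a methyl group and is doubly bonded to C5, and C5 has a hydrogen and a methyl group of its own. In the product `C[C:3](=[C:2]=[NH:1])[CH:5](C)[N:6](N)N`, N6 with its two amino groups sits on C5.

So we can read the changes directly. N6-C2 breaks. N6-C5 forms. C3-C5 drops to a single bond, and C2-C3 rises to a double bond, so that C3, C2 and N1 become a chain of two cumulated double bonds. N6 travels from one end of the three-carbon unit to the other end.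

What does the saddle point look like? Four of the five labelled atoms, N6, C2, C3 and C5, form a ring there, and C2-N1 lies outside that ring.

Now the questions we want to leave open on the board. How high is the barrier for such a shift of N6? What does the product cost against the reactant? And how does each of these numbers come out when other levels are applied as single points to the optimised structures?

One convention for us all: the level is B3LYP-D3(BJ)/def2-SVP in the gas phase and the energies are given in electronic energy, unless something else is named; a barrier is counted from the minimum at the reactant end of the path.

For the climb, the calculation finds a barrier in electronic energy above the minimum at the reactant end of the path at B3LYP-D3(BJ)/def2-SVP in the gas phase that comes to 56.7 kcal/mol. Across the step we have a 15.7 kcal/mol reaction energy in electronic energy between the minima at the two ends of the path at B3LYP-D3(BJ)/def2-SVP in the gas phase.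

We take the next level by name. It gives a barrier in electronic energy above the minimum at the reactant end of the path at M06-2X/def2-TZVP//B3LYP-D3(BJ)/def2-SVP in the gas phase that comes to 58.2 kcal/mol. Against the geometry's own level, in electronic energy in the gas phase, the change from B3LYP-D3(BJ)/def2-SVP to M06-2X/def2-TZVP//B3LYP-D3(BJ)/def2-SVP raises the barrier, counted from the minimum at the reactant end of the path, by 1.5 kcal/mol. For the two ends we get a 12.9 kcal/mol reaction energy in electronic energy between the minima at the two ends of the path at M06-2X/def2-TZVP//B3LYP-D3(BJ)/def2-SVP in the gas phase.

Then the third level. Here we find a barrier in electronic energy above the minimum at the reactant end of the path at ωB97M-V/def2-TZVP//B3LYP-D3(BJ)/def2-SVP in the gas phase that comes to 57.3 kcal/mol, and beside it stands a 13.2 kcal/mol reaction energy in electronic energy between the minima at the two ends of the path at ωB97M-V/def2-TZVP//B3LYP-D3(BJ)/def2-SVP in the gas phase. As for the shift, in electronic energy in the gas phase, the change from B3LYP-D3(BJ)/def2-SVP to ωB97M-V/def2-TZVP//B3LYP-D3(BJ)/def2-SVP moves the barrier, counted from the minimum at the reactant end of the path, by 0.6 kcal/mol, which counts as about the same.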